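`C/[N+:1]([CH2-:5])=[CH:6]/C.N#CC[CH:2]=[CH2:3]`

Which bonds have to be made and broken, and can you spot C6-C2 and C5-C3 among them? Look at the reaction as drawn: `C/[N+:1]([CH2-:5])=[CH:6]/C.N#CC[CH:2]=[CH2:3]>>C[N:1]1[CH2:5][CH2:3][C@@H:2](CC#N)[C@H:6]1C`. The step drawn here, read from left to right, is a 1,3-dipolar cycloaddition of an azomethine ylide to an alkene. Start on the left. In the ylide, N1 carries a methyl group and the formal positive charge. C5 is a methylene carbon with the formal negative charge, and C6, doubly bonded to N1, holds a methyl group and one hydrogen. What is its partner? An alkene whose C3 is the methylene end, while C2 holds one hydrogen and the cyanomethyl group. Now turn to the right side. What has become of the two molecules? You now have one neutral ring of five atoms: N1, C5, C3, C2 and C6. C6-C2 is a new bond, and C5-C3 is a new bond. Does anything break outright? No: C6-N1 drops to a single bond, and C2-C3 drops to a single bond. The drawing of the product fixes the configuration at C2 and at C6, and C5 and C3 are now neighbouring methylene carbons of the ring. Each reaction energy is taken between the separate, relaxed molecules of the two sides; the comparison is of electronic energies in the gas phase; only the level of the energy changes: the geometries are those of B3LYP-D3(BJ)/def2-SVP. This step's reaction energy reads -60.6 kcal/mol at B3LYP/def2-SVP and -68.2 kcal/mol at B3LYP-D3(BJ)/def2-SVP: the reaction energy shifts by -7.6 kcal/mol. In this class, with 449 steps counted, the median shift is -8.0 kcal/mol and eight of ten fall between -9.3 kcal/mol and -6.5 kcal/mol; this step, one of those counted, lies inside that span. With a further step of this class in hand, the estimate of the reaction energy at B3LYP-D3(BJ)/def2-SVP is the value at B3LYP/def2-SVP less 8.0 kcal/mol, allowing 1.5 kcal/mol, as far as that span reaches from the median; the margin is on the shift between the two levels alone, not on how accurate either level is. This step by the rule: -60.6 kcal/mol less 8.0 kcal/mol comes to -68.6 kcal/mol, where B3LYP-D3(BJ)/def2-SVP gives -68.2 kcal/mol, 0.4 kcal/mol away, inside the margin.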